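`O[CH:9]=[O:1].C[C:6](N)=[O:5]`

Four atoms make up the ring in which everything happens here: C6, O5, C9 and O1. Two of them come from the amide `C[C:6](N)=[O:5]`, whose carbonyl carbon C6 carries a methyl group and an amino group and is doubly bonded to O5. The other two come from the acid `[O:1]=[CH:9]O`, where C9 carries a hydrogen and a hydroxyl group and is doubly bonded to O1. With the labels in place the reaction is `O[CH:9]=[O:1].C[C:6](N)=[O:5]>>C[C@@:6]1(N)[O:1][C@@H:9](O)[O:5]1`.

Reading the product `C[C@:6]1(N)[O:5][C@H:9](O)[O:1]1` against the two starting molecules gives the list of changes. C6-O1 forms. O5-C9 forms. Each carbonyl oxygen ends up attached to the carbonyl carbon of the other molecule, so the two double bonds lie head to tail and close a four-membered ring of alternating carbon and oxygen. C6-O5 drops to a single bond, and C9-O1 drops to a single bond as well. Nothing outside the ring is touched: the methyl, amino and hydroxyl groups stay where they are.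

For somebody who wants to know whether two carbonyl groups can be joined this way, three questions are open. How high is the climb to the top? Where along the way does the top lie? And how do the two new carbon-oxygen bonds stand at a given moment of the journey?

Two conventions are needed for the walk along the path. For the energies, the level is B3LYP-D3(BJ)/def2-SVP in the gas phase and the energies are given in electronic energy, unless something else is named; a barrier is counted from the complex of the two partners. For the bonds, the bond orders are of Wiberg's kind, in the IAO basis.

The place to look on the reactant side of the summit is the gap between each oxygen and the carbon it is heading for. The calculation finds that at 48% of the stretch of the path in which the bonds change the electronic energy at B3LYP-D3(BJ)/def2-SVP in the gas phase is 52.1 kcal/mol above the complex of the two partners, with C6-O1 at 2.05 Å (bond order 0.16), O5-C9 at 1.71 Å (0.45).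

Where is the top from here? According to the calculation, the transition state lies at 57% of the stretch of the path in which the bonds change. As for its character, judged by how far the bond changes have come, the transition state is central.

The next thing to look at is the same pair of contacts once the summit has been passed, on the side that leads to the closed ring. There the calculation finds that at 76% of the stretch of the path in which the bonds change the electronic energy at B3LYP-D3(BJ)/def2-SVP in the gas phase is 49.3 kcal/mol above the complex of the two partners, with C6-O1 at 1.81 Å (bond order 0.52), O5-C9 at 1.51 Å (0.79).

Does the path pause anywhere between the two molecules and the ring? The calculation says that along the path the bonds change in one stage. Each new bond also has its own marker on the way: O5-C9 reaches half of its change at 49% of the stretch of the path in which the bonds change, and C6-O1 reaches half of its change at 68% of that stretch.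

That leaves the height of the climb, the number a chemist planning this ring closure asks for. For the path just followed the calculation gives a barrier of 53.8 kcal/mol in electronic energy above the complex of the two partners at B3LYP-D3(BJ)/def2-SVP in the gas phase. An energy taken on the same geometries with a second method gives a barrier of 49.5 kcal/mol in electronic energy above the complex of the two partners at ωB97M-V/def2-TZVP//B3LYP-D3(BJ)/def2-SVP in the gas phase.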